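Start with what the drawings can tell and what they cannot. `Fc1ccc([C@H:6]2[CH:1]=[CH:5][O:2]2)cc1` and `C[Si](C)(C)[C@H:6]1[CH:1]=[CH:5][O:2]1` are built on the same four-membered ring of O2, C5, C1 and C6, with a double bond between C1 and C5. The one difference sits on C6: a 4-fluorophenyl group in the first, a trimethylsilyl group in the second. The first member opens by `Fc1ccc([C@H:6]2[CH:1]=[CH:5][O:2]2)cc1>>Fc1ccc(/[CH:6]=[CH:1]/[CH:5]=[O:2])cc1`, the second by `C[Si](C)(C)[C@H:6]1[CH:1]=[CH:5][O:2]1>>C[Si](C)(C)/[CH:6]=[CH:1]/[CH:5]=[O:2]`. The bonds can be read off as well. O2-C6 breaks, O2-C5 rises to a double bond, C1-C6 rises to a double bond, and C5-C1 drops to a single bond. The changed group stands directly on an atom that loses its bond to O2. The drawings alone give no height for the barrier, and that is the first thing to establish.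

The forecaster pictured C6 as taking on positive or radical-like character during the opening. It reasoned that an aryl ring on C6 would spread that character through its pi system. It thought the fluorine would weaken this donation only slightly. The forecaster judged that a trimethylsilyl group would also help, but it reasoned that this group would have no pi system to share. The forecaster expected the 4-fluorophenyl member to have the lower barrier; it also guessed how wide the gap would be.

For the barriers, what follows is electronic energy at ωB97M-V/def2-TZVP on geometries from B3LYP-D3(BJ)/def2-SVP in the gas phase wherever nothing else is named, with each barrier counted from the reactant at its lowest located minimum. The blind forecast that the 4-fluorophenyl member would have the lower barrier holds: the barrier in electronic energy above the reactant at its lowest located minimum at ωB97M-V/def2-TZVP//B3LYP-D3(BJ)/def2-SVP in the gas phase for the trimethylsilyl member, 28.3 kcal/mol, is higher than that for the 4-fluorophenyl member, 20.2 kcal/mol. On the size of the gap, the blind forecast of 2.0 kcal/mol for the gap by which the 4-fluorophenyl member would lie below the other, both barriers taken in electronic energy above the reactant at its lowest located minimum at ωB97M-V/def2-TZVP//B3LYP-D3(BJ)/def2-SVP in the gas phase, came out 6.1 kcal/mol too small. As a single figure, the barrier in electronic energy above the reactant at its lowest located minimum at ωB97M-V/def2-TZVP//B3LYP-D3(BJ)/def2-SVP in the gas phase of the 4-fluorophenyl member lies 8.1 kcal/mol below that of the trimethylsilyl member.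

Barrier heights alone say nothing about the transition states themselves, and each of these needs its own look. Before any charge can be read, its meaning has to be fixed: the bond orders are of Wiberg's kind, in the IAO basis and the charges are IAO charges, at B3LYP-D3(BJ)/def2-SVP. What, then, sits on C6, the carbon that carries the changed group? The charge on C6 at the transition state of the 4-fluorophenyl member, 0.08 e, is more positive than that at the transition state of the trimethylsilyl member, -0.18 e. And what of O2, the atom at the other end of the breaking bond? The charge on O2 at the transition state of the trimethylsilyl member, -0.43 e, and that at the transition state of the 4-fluorophenyl member, -0.43 e, are about the same.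

Where on the path does each transition state stand? The transition state is central in both members.

That leaves the end of the step, which has to be checked separately. How do the two products compare with their reactants? The reaction energy in electronic energy between the separate, relaxed molecules of the two sides at ωB97M-V/def2-TZVP//B3LYP-D3(BJ)/def2-SVP in the gas phase for the trimethylsilyl member, -27.5 kcal/mol, and that for the 4-fluorophenyl member, -28.4 kcal/mol, are about the same.

One doubt remains: does the ordering of the barriers hang on the method used? The barrier in electronic energy above the reactant at its lowest located minimum at B3LYP-D3(BJ)/def2-SVP in the gas phase for the trimethylsilyl member, 25.4 kcal/mol, is higher than that for the 4-fluorophenyl member, 15.9 kcal/mol.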